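The methylsulfonyl member as drawn: `C[C@@]1(S(C)(=O)=O)C[C@@H:5]2[N:9]=[N:1][C@@:2]1(C)[N:7]=[N:6]2>>C[C@@]1(S(C)(=O)=O)C[CH:5]=[N:9][N:1]=[C:2]1C.[N:6]#[N:7]`. The methyl member as drawn: `CC1(C)C[C@H:5]2[N:9]=[N:1][C@:2]1(C)[N:7]=[N:6]2>>CC1(C)C[CH:5]=[N:9][N:1]=[C:2]1C.[N:6]#[N:7]`. The pair shown is made of two reactions of a single class: each time, from left to right as drawn, a retro-Diels-Alder loss of dinitrogen from the bridged adduct of an azine and an alkene or allene.

One group separates the two: an unlabelled ring carbon bears a methyl and a methylsulfonyl group in the methylsulfonyl member, and two methyl groups in the methyl member. Left-hand side of each: one bridged molecule with C5 and C2 as bridgeheads, C2 carrying a methyl and C5 a hydrogen. Between them run a bridge of N9 and N1, a bridge of N7 and N6, each with a nitrogen-nitrogen double bond, and a carbon bridge made of a methylene on C5 and the substituted carbon on C2. Right-hand side of each: two molecules, a six-membered ring and free dinitrogen. The ring runs through C5, N9, N1, C2, the substituted carbon and the methylene; the dinitrogen is N6 and N7. C2-N7 and N6-C5 break. N9-N1 drops to a single bond. C2-N1 and C5-N9 rise to double bonds, and N7-N6 rises to a triple bond. The changed group sits on the substituted carbon on both sides: that carbon is bonded directly to C2, with the methylene between it and C5.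

Neither the kind of energy nor the level changes: each number is an electronic reaction energy at B3LYP-D3(BJ)/def2-SVP; in the solvent model no structure is relaxed again: reactants and products stand as optimised in the gas phase; two reaction energies within 1.0 kcal/mol of each other are too close to call; otherwise the more negative one is named as the lower; right-hand side less left-hand side, taken between the separate, relaxed molecules of the two sides: that is either member's reaction energy. For the reaction energy in the gas phase the calculation returns -35.4 kcal/mol for the methylsulfonyl member and -32.6 kcal/mol for the methyl member; the two differ by 2.8 kcal/mol, with the methylsulfonyl member the lower. Taken in a conductor-like polarizable continuum model of acetonitrile, the reaction energy is -36.3 kcal/mol in the methylsulfonyl member's case and -33.4 kcal/mol in the methyl member's; the two differ by 2.9 kcal/mol, with the methylsulfonyl member the lower. On paper, the methyl member's reaction forwards and the methylsulfonyl member's backwards add up to an exchange, whose energy is the methyl member's reaction energy less the methylsulfonyl member's. The shifts from the gas phase to the conductor-like model of acetonitrile are -0.9 kcal/mol (the methylsulfonyl member) and -0.8 kcal/mol (the methyl member); that takes the difference from +2.8 kcal/mol to +2.9 kcal/mol: a change of 0.1 kcal/mol. Within the class (416 counted pairs from 385 reactions), by size, reaction energies shift by 2.4 kcal/mol in the median and differences change by 0.3 kcal/mol; eight in ten differences change by no more than 0.7 kcal/mol; for the 191 pairs that can be ranked in the gas phase, the ranking in the conductor-like model of acetonitrile is the same in 157, reversed in none and too close to call in 34; the pairs counted for the class include this pair. Given a further pair from this class, estimate the difference in the conductor-like model of acetonitrile by the one in the gas phase; eight times out of ten the two lie within 0.7 kcal/mol; in 157 of the 191 ranked pairs the lower member stays the same; for a single reaction energy the median shift is 2.4 kcal/mol: at least twice a difference's 0.3 kcal/mol; the accuracy of the continuum model is not what these counts test. Carried over unchanged, this pair's difference would be off by 0.1 kcal/mol, within the 0.7 kcal/mol allowed; and the methylsulfonyl member keeps the lower reaction energy from the gas phase to the conductor-like model of acetonitrile.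

How often such an estimate holds was counted on some computed cases of the class; for further cases it may hold less often.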